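The forecaster could see the two drawn structures, `C=[C:8]([CH:6]=O)[C:7](N)=[C:1](C)C` and `C=C=C(N)C(C)(C)C=O`, and the list of bonds that change. It could see no energy, no length and no bond order of the calculation.

What do the structures say? The formyl carbon C6 sits on C8 in the reactant and on C1 in the product. C8-C6 breaks and C1-C6 forms. C7, which carries the amino group, lies between C8 and C1. C1 carries two methyl groups. The four atoms C6, C8, C7 and C1 make up the ring of the transition state. In the product C8 stands in the middle of an allene, and C1 has four carbon neighbours.

How high should the climb be? The forecaster reasoned that the amino group on C7 would feed the three-carbon frame and could take up positive character there. It thought that the formyl carbon could accept negative character as a migrating unit. Such a push and pull was expected to ease the shift. The forecaster argued that C6 would still have to be bonded to both ends at once, so the barrier should remain that of a demanding acyl migration.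

Where on the path should the saddle point lie? The forecaster judged that the product would give up the conjugation of the diene and would take on a cumulated allene and a quaternary carbon. It expected the product to lie above the reactant, and it inferred that this would push the transition state toward the product side. For the geometry the forecaster pictured a new bond already drawn in and an old bond that would be stretched beyond it.

Now the calculation, beginning with geometry. The old bond starts out with C8-C6 measuring 1.49 Å at the reactant end of the path, and the new one ends with C1-C6 measuring 1.53 Å at the product end of the path. At the saddle point the calculation gives 1.78 Å for C1-C6 and 1.80 Å for C8-C6 at the transition state. Set side by side, C1-C6 at the transition state, 1.78 Å, and C8-C6, 1.80 Å, are about the same.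

How far have the two bonds changed? For what comes next, the bond orders are of Wiberg's kind, in the IAO basis and the charges are IAO charges, at B3LYP-D3(BJ)/def2-SVP. The calculation gives a C1-C6 bond order of 0.62 at the transition state and a C8-C6 bond order of 0.59. In terms of progress, C1-C6 stands at 65% of its change in bond order, and C8-C6 stands at 44% of its change in bond order. On the comparison of the two, at the transition state, C1-C6 is further along than C8-C6. For the pair, the two forming and breaking bonds have made 55% of their change in bond order on average at the transition state. The bonds along the frame show a C7-C8 bond order of 1.16 and a C7-C1 bond order of 1.08. As for the course of the path, the path has a single stage.

Does C6 take up charge on its way? The calculation gives 0.25 e on C6 at the reactant end of the path and 0.21 e on C6 at the transition state.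

What does the step cost? A word on convention: energies are given in electronic energy at ωB97M-V/def2-TZVP//B3LYP-D3(BJ)/def2-SVP in the gas phase, unless something else is named, and a barrier is counted from the minimum at the reactant end of the path. The calculation gives a barrier of 53.4 kcal/mol in electronic energy above the minimum at the reactant end of the path at ωB97M-V/def2-TZVP//B3LYP-D3(BJ)/def2-SVP in the gas phase. Across the whole step it gives a reaction energy of 13.7 kcal/mol in electronic energy between the minima at the two ends of the path at ωB97M-V/def2-TZVP//B3LYP-D3(BJ)/def2-SVP in the gas phase.

The verdicts come item by item. On the barrier: the blind forecast of 40.0 kcal/mol for the barrier in electronic energy above the minimum at the reactant end of the path at ωB97M-V/def2-TZVP//B3LYP-D3(BJ)/def2-SVP in the gas phase came out 13.4 kcal/mol too low. On the new bond: the blind forecast of 2.02 Å for C1-C6 at the transition state came out 0.24 Å too long. On the old bond: the forecast of 2.25 Å for C8-C6 came out 0.45 Å too long. On the place of the saddle point: the blind forecast that the transition state would be late does not hold: the saddle point is central.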